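`C[C:3](Br)=[CH2:2].CC(C)[C:8](=[O:7])[O:1][OH:10]>>C[C@:3]1(Br)[CH2:2][O:10]1.CC(C)[C:8]([OH:7])=[O:1]`

`C[C:3](Br)=[CH2:2].Fc1cc(F)cc([C:8](=[O:7])[O:1][OH:10])c1>>C[C@:3]1(Br)[CH2:2][O:10]1.Fc1cc(F)cc([C:8]([OH:7])=[O:1])c1`

The pair shown is made of two reactions of a single class: each time, from left to right as drawn, an epoxidation of an alkene by a peracid (the Prilezhaev reaction).

Same alkene on the left and same epoxide on the right, in both members. The alkene `[CH2:2]=[C:3](C)Br` has a methylene end, C2, and a carbon, C3, carrying bromine and a methyl group. The epoxide `C[C@:3]1(Br)[CH2:2][O:10]1` is a three-membered ring of two carbons and one oxygen, with bromine and the methyl group on one ring carbon. Next to the alkene on the left-hand side stands the peracid: C8 carries the carbonyl oxygen O7 and is bonded to O1, and O1 is bonded to O10, which bears H10. Next to the epoxide on the right-hand side stands a carboxylic acid: O1 is the carbonyl oxygen on C8, and O7, bonded to C8, bears H10.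

In both members, C2-O10, C3-O10 and H10-O7 are new bonds on the right-hand side, while O10-H10 and O10-O1 are lost. C2-C3 drops to a single bond, C8-O7 drops to a single bond, and O1-C8 rises to a double bond.

The one changed group is the one on C8: isopropyl in the isopropyl member, 3,5-difluorophenyl in the 3,5-difluorophenyl member. On each side it sits directly on C8, an atom whose bonds change. On the left-hand side, C2 and C3 belong to the other molecule. On the right-hand side, the group is in the carboxylic acid and the ring holding O10 is a separate molecule.

Two reaction energies within 1.0 kcal/mol of each other are too close to call; otherwise the more negative one is named as the lower; gas phase and electronic energy are common to the four reaction energies; reactants and products keep the structures optimised at B3LYP-D3(BJ)/def2-SVP, at whichever level their energy is computed; either member's reaction energy is a difference between the separate, relaxed molecules of the two sides: right-hand side less left-hand side.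

At B3LYP-D3(BJ)/def2-SVP the reaction energy of the isopropyl member is -48.2 kcal/mol and that of the 3,5-difluorophenyl member -49.8 kcal/mol: a difference of 1.6 kcal/mol, and the 3,5-difluorophenyl member lies lower.

At ωB97M-V/def2-TZVP, -49.6 kcal/mol is computed as the reaction energy of the isopropyl member, -51.3 kcal/mol as that of the 3,5-difluorophenyl member; the difference comes to 1.7 kcal/mol, and the lower value belongs to the 3,5-difluorophenyl member.

The 3,5-difluorophenyl member's reaction energy less the isopropyl member's equals the energy of an exchange on paper, in which the 3,5-difluorophenyl member's reaction runs forwards and the isopropyl member's backwards.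

Putting ωB97M-V/def2-TZVP in place of B3LYP-D3(BJ)/def2-SVP shifts the isopropyl member's reaction energy by -1.4 kcal/mol and the 3,5-difluorophenyl member's by -1.5 kcal/mol; that takes the difference from -1.6 kcal/mol to -1.7 kcal/mol: a change of 0.1 kcal/mol.

For 756 counted pairs from 492 reactions of the class, one reaction energy shifts by 1.8 kcal/mol and a pair's difference by 0.2 kcal/mol (median sizes); in eight pairs out of ten the difference changes by 0.5 kcal/mol at most; ranking is possible at B3LYP-D3(BJ)/def2-SVP for 418 pairs: at ωB97M-V/def2-TZVP the ranking comes out the same in 390, opposite in none, too close to call in 28; this pair was itself counted for the class.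

Looking ahead to the next pair of this class, estimate the difference at ωB97M-V/def2-TZVP by the one at B3LYP-D3(BJ)/def2-SVP; eight times out of ten the two lie within 0.5 kcal/mol; the lower member stays the lower in 390 of 418 pairs that can be ranked; single reaction energies are shifted at least twice as much, 1.8 kcal/mol against 0.2 kcal/mol in the median; what is measured is the change of level, not the error of either level.

In this pair the difference changes by 0.1 kcal/mol, within the rule's 0.5 kcal/mol; and the 3,5-difluorophenyl member keeps the lower reaction energy from B3LYP-D3(BJ)/def2-SVP to ωB97M-V/def2-TZVP.

How often such an estimate holds was counted on some computed cases of the class; for further cases it may hold less often.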